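The reacting atoms of `Fc1cccc(-c2cc[n:8][c:1]([N:4]=[N+:9]=[N-:7])c2)c1` sit at one edge of a pyridine ring: C1 carries an azido group through N4, and the ring nitrogen N8 stands directly next to C1. The azido group is a chain of three nitrogen atoms, N4, N9 and N7, drawn with N9 formally positive and the terminal N7 formally negative. N8 bears no substituent; as drawn, its two neighbours are C1 and a ring carbon bearing hydrogen. The other ring neighbour of C1 is also a carbon bearing hydrogen, and the next carbon along the ring carries a fluorophenyl group. This group stands meta to C1 and para to N8, and its fluorine stands meta to the bond that joins the two rings. Neither the fluorophenyl group nor its fluorine is attached to a reacting atom.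

The whole change is `Fc1cccc(-c2cc[n:8][c:1]([N:4]=[N+:9]=[N-:7])c2)c1>>Fc1cccc(-c2cc[n:8]3[n:7][n:9][n:4][c:1]3c2)c1`. The azido group and the ring nitrogen belong to one molecule, and the chain end N7 bonds to that nitrogen: N8-N7 forms, and C1-N4 gains double-bond character. No bond breaks as drawn, and reactant and product are isomers. In the product `Fc1cccc(-c2cc[n:8]3[n:7][n:9][n:4][c:1]3c2)c1`, the atoms N8, N7, N9, N4 and C1 make up a five-membered ring, a tetrazole of four nitrogen atoms and one carbon atom. This ring is fused to the original six-membered ring, and the two rings share N8 and C1. N8 now has three ring neighbours, N7 among them, and the formal charges of the azido group are gone. The fluorophenyl group stays on its carbon of the six-membered ring, para to N8, with its fluorine in the same place.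

57 reactions that we have computed ourselves make up a card of this reaction's class: each, as drawn, an azide-tetrazole ring closure, each with a path that joins its two ends; all of them start from a 2-azidopyridine with a group at position 4. Energies are electronic energies at ωB97M-V/def2-TZVP//B3LYP-D3(BJ)/def2-SVP in the gas phase; a barrier counts from the minimum at the reactant end of the path. The card's median barrier is 20.1 kcal/mol, and eight of ten of its barriers lie between 19.7 kcal/mol and 20.4 kcal/mol. As an estimate for a member left out, the median of the others has a mean absolute error of 0.2 kcal/mol; for 100% of the members it lies within two kcal/mol. Left out in its turn, this reaction is given 20.1 kcal/mol. The calculation gives a barrier of 20.2 kcal/mol. Against the card's middle eight tenths this barrier lies inside the span. The estimate is 0.1 kcal/mol too low; this miss is about as large as the card's mean error, 0.2 kcal/mol. At the saddle point, N8-N7: between 1.97 Å and 1.99 Å in eight of ten of the card's reactions, 1.98 Å by the card's estimate, 1.98 Å in the calculation. As judged by how far its bonds have changed, the saddle point is early.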